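A: Start with what is drawn. The reactant is `[H]/N=C(/OC)C(C)(O)OC`, with labels `[H]/[N:4]=[C:3](/OC)[C:5](C)(O)[O:6]C`. C3 is doubly bonded to N4, which carries a hydrogen, and C3 also bears a methoxy group. Next to it sits C5, with a methyl group, a hydroxyl group and the methoxy group whose oxygen is O6.

B: And the product?

A: It is `CO[C:3]1([O:6]C)[NH:4][C:5]1(C)O`. C3, N4 and C5 make a ring of three atoms. C3 now carries two methoxy groups, while C5 keeps its methyl and hydroxyl groups.

B: Then list the bonds.

A: C5-O6 breaks. C3-O6 forms. C5-N4 forms, which gives the small ring. The bond C3-N4 drops to a single bond. The reacting atoms C3, N4, C5 and O6 form a ring of four atoms at the transition state.

B: What would one expect from the structures alone?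

A: The forecaster reasoned that the methoxy group would loosen from C5 at the outset, since the hydroxyl and methyl groups on C5 could support a developing positive charge there. It reasoned that O6 would then swing over to the imine carbon. The forecaster pictured a path in two stages, with bond breaking expected in the opening stretch and both new bonds expected to close in afterwards.

B: And the position of the transition state, and its height?

A: The forecaster thought the transition state would be late, because the product ring and the loss of the imine conjugation should make the step uphill. The forecaster argued that the gas phase would give no help to a charge-separated stretched bond, and it guessed its barrier with that in mind.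

B: Conventions, then the path.

A: For everything that comes now, energies are given in electronic energy at B3LYP-D3(BJ)/def2-SVP in the gas phase, unless something else is named, and a barrier is counted from the minimum at the reactant end of the path. Also, the bond orders are of Wiberg's kind, in the IAO basis.

B: Where do the three bonds around O6 and N4 stand near the start of the stretch?

A: The calculation finds that at 2% of the stretch of the path in which the bonds change the electronic energy at B3LYP-D3(BJ)/def2-SVP in the gas phase is 17.5 kcal/mol above the minimum at the reactant end of the path, with C5-N4 at 2.52 Å (bond order 0.04), C3-O6 at 2.20 Å (0.05), C5-O6 at 1.56 Å (0.81).

B: Now the sequence of the two bonds to O6.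

A: On the sequence: the blind forecast that C5-O6 would change before C3-O6 along the path holds: along the path C5-O6 changes before C3-O6. For the ring closure, along the path C3-O6 changes before C5-N4.

B: Does the path split into separate phases?

A: On the shape of the path: the blind forecast that the path would run in two stages does not hold: along the path the bonds change in one stage.

B: Where does the top lie?

A: In the calculation the transition state lies at 46% of the stretch of the path in which the bonds change. On its position: the blind forecast that the transition state would be late does not hold: judged by how far the bond changes have come, the transition state is central.

B: How high is it?

A: The calculation gives a barrier of 63.2 kcal/mol in electronic energy above the minimum at the reactant end of the path at B3LYP-D3(BJ)/def2-SVP in the gas phase. A second level on the same geometries gives a barrier of 67.0 kcal/mol in electronic energy above the minimum at the reactant end of the path at ωB97M-V/def2-TZVP//B3LYP-D3(BJ)/def2-SVP in the gas phase.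

B: And against the blind number?

A: On the height: the blind forecast of 45.0 kcal/mol for the barrier in electronic energy above the minimum at the reactant end of the path at B3LYP-D3(BJ)/def2-SVP in the gas phase came out 18.2 kcal/mol too low.

B: Past the top, the thing to look at is the closure between C5 and N4. How do the atoms stand there?

A: The calculation finds that at 74% of the stretch of the path in which the bonds change the electronic energy at B3LYP-D3(BJ)/def2-SVP in the gas phase is 49.9 kcal/mol above the minimum at the reactant end of the path, with C5-N4 at 2.14 Å (bond order 0.51), C3-O6 at 1.41 Å (0.89), C5-O6 at 2.41 Å (0.05).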